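A: The forecaster opened with one look at the drawing: `CC[C@:2]1(C2OCCO2)[CH2:9][C:3](=O)[O:7]1>>CC[C:2](C1OCCO1)=[O:7].O=[C:3]=[CH2:9]`. It thought at once that a four-membered ring falling into two unsaturated pieces would be thermally demanding.

B: What exactly is in that ring?

A: Four atoms: C2, C9, C3 and O7. C2 carries an ethyl group and a five-membered ring holding two oxygens, and C3 carries the carbonyl oxygen. C9-C2 and O7-C3 break. C2-O7 rises to a double bond, and so does C9-C3. The pieces that leave are the ketone `CCC(=O)C1OCCO1` and the ketene `C=C=O`.

A: The step drawn here, read from left to right, is a [2+2] cycloreversion of a beta-lactone to a ketene and a carbonyl compound.

B: What price did the forecaster put on that?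

A: The forecaster reasoned that the new pi bonds would pay back only part of the cost. It thought the ketene would be a fragment of limited stability. It expected an endothermic step, with a barrier beyond what the opening of the ring alone would need.

B: And the two bonds that break? What would set them apart?

A: The forecaster reasoned that stretching C9-C2 would build positive character at C2. It thought O7 and the ethyl group would stabilize that character. It expected the negative character left on C9 to spread onto the carbonyl oxygen on C3.

B: Would the oxygen-bearing ring on C2 interfere with that?

A: The forecaster judged it a weak withdrawing group that would slightly disfavor positive character at C2.

B: And the cleavage of O7-C3 on its own?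

A: The forecaster argued that this would place charge less favorably.

B: What lengths would come of that argument?

A: The forecaster pictured C9-C2 as clearly stretched beyond a normal single bond. It expected O7-C3 to be elongated yet still clearly interacting.

B: And the look of the saddle point as a whole?

A: The forecaster reasoned that an endothermic step should put the saddle point past the midpoint. It thought the remaining O7-C3 contact would keep it from being late. The forecaster concluded that the transition state would be central.

B: Now the calculation. Start with the carbon-carbon bond.

A: The optimised structures have C9-C2 at 1.54 Å at the reactant end of the path and C9-C2 at 2.33 Å at the transition state. The forecast of 2.15 Å for C9-C2 came out 0.18 Å too short.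

B: Then the carbon-oxygen bond.

A: The same two structures have O7-C3 at 1.37 Å at the reactant end of the path and O7-C3 at 1.71 Å at the transition state. The forecast of 1.80 Å for O7-C3 came out 0.09 Å too long, which counts as a hit.

B: Is that a genuine saddle point, and what moves in it?

A: The calculation has a single imaginary frequency of 484i cm-1. Of the stretching of the two breaking bonds in the imaginary mode, C9-C2 makes up 41%.

B: What do the bonds themselves look like there?

A: First the convention: bond orders are Wiberg bond orders in the IAO basis and charges are IAO charges, at B3LYP-D3(BJ)/def2-SVP. The two bonds that stay in the molecules carry a bond order of 1.39 for C9-C3 at the transition state and a bond order of 1.38 for C2-O7. For the two that break, the bond order of C9-C2 at the transition state, 0.30, is smaller than that of O7-C3, 0.51.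

B: How far has each of those two come?

A: C9-C2 has covered 69% of the way to its product bond order at the transition state, and O7-C3 has covered 51% of the way to its product bond order. The two breaking bonds have made 60% of their change in bond order on average. The blind forecast that the transition state would be central does not hold: the saddle point is late.

B: In how many stages does all this happen?

A: Along the path the bonds change in one stage.

B: What does the step cost in energy?

A: Barriers are counted from the minimum at the reactant end of the path; unless something else is named they are given in electronic energy, in the gas phase, at PBE0-D3(BJ)/def2-SVP//B3LYP-D3(BJ)/def2-SVP. Between the two ends, the calculation finds a reaction energy in electronic energy between the minima at the two ends of the path at PBE0-D3(BJ)/def2-SVP//B3LYP-D3(BJ)/def2-SVP in the gas phase that comes to 32.1 kcal/mol.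

B: What does a continuum medium do to the climb?

A: Going from the gas phase to the SMD (solvation model based on density) continuum model of acetonitrile at B3LYP-D3(BJ)/def2-SVP, in electronic energy, moves the barrier, counted from the reactant at its lowest located minimum, by 0.2 kcal/mol, which counts as about the same. Going from the gas phase to the SMD (solvation model based on density) continuum model of toluene at B3LYP-D3(BJ)/def2-SVP, in electronic energy, moves the barrier, counted from the reactant at its lowest located minimum, by 0.2 kcal/mol, which counts as about the same.

B: And across the functionals?

A: The barrier in electronic energy above the minimum at the reactant end of the path in the gas phase, always with the saddle point and the minima on both sides as optimised at B3LYP-D3(BJ)/def2-SVP, comes to 52.2 kcal/mol at B3LYP-D3(BJ)/def2-SVP, 52.7 kcal/mol at B3LYP/6-31G(d), 49.5 kcal/mol at B3LYP-D3(BJ)/def2-TZVP, 58.6 kcal/mol at ωB97X-D/6-311+G(d,p) and 58.1 kcal/mol at PBE0-D3(BJ)/def2-SVP. The blind forecast of 52.0 kcal/mol for the barrier in electronic energy above the minimum at the reactant end of the path at PBE0-D3(BJ)/def2-SVP//B3LYP-D3(BJ)/def2-SVP in the gas phase came out 6.1 kcal/mol too low.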